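What becomes of the barrier to a ketene-alkyne cycloaddition when the two fluorines on the ketene's terminal carbon give way to two acetoxymethyl groups?

The fluoro member is drawn as `O=[C:7]=[C:4](F)F.FC(F)(F)[C:8]#[CH:9]>>O=[C:7]1[C:4](F)(F)[C:8](C(F)(F)F)=[CH:9]1`. In the ketene, C4 carries both fluorines and C7 carries the oxygen. In the alkyne, C8 bears the trifluoromethyl group and C9 a hydrogen. Two bonds form, C4-C8 and C7-C9, while C4-C7 drops to a single bond and C8-C9 drops from a triple to a double bond. The product, `O=C1C=C(C(F)(F)F)C1(F)F`, holds a four-membered ring.

The acetoxymethyl member starts from `CC(=O)OC[C:4](=[C:7]=O)COC(C)=O` and the same alkyne. Both acetoxymethyl groups stand on C4, where the fluorines stood. The change therefore sits directly on a reacting atom: C4 is one end of a new bond, and its neighbour C7 is one end of the other.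

Two questions stand open. How high is the barrier for each member, and what does each transition state look like, bond by bond?

What follows is electronic energy at ωB97M-V/def2-TZVP on geometries from B3LYP-D3(BJ)/def2-SVP in the gas phase, with each barrier counted from the separated molecules, wherever nothing else is named. From the fluoro member to the acetoxymethyl member the barrier in electronic energy above the separated molecules at ωB97M-V/def2-TZVP//B3LYP-D3(BJ)/def2-SVP in the gas phase goes up by 19.0 kcal/mol, from 13.8 kcal/mol to 32.8 kcal/mol.

Now the transition states. By bond order is meant the Wiberg bond order in the IAO basis, by charge the IAO charge, at B3LYP-D3(BJ)/def2-SVP. The changed carbon is one end of C4-C8, and that bond comes up now. The share of its change in bond order that C4-C8 has made at the transition state of the fluoro member, 11%, is smaller than that at the transition state of the acetoxymethyl member, 24%. What of C7-C9, the new bond at the neighbouring carbon? The share of its change in bond order that C7-C9 has made at the transition state of the fluoro member, 35%, is smaller than that at the transition state of the acetoxymethyl member, 65%.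

Within each member, which of the two bonds stands further along? At the transition state of the fluoro member, C4-C8 is less advanced than C7-C9, and at the transition state of the acetoxymethyl member, C7-C9 is further along than C4-C8. Where does each saddle point sit on its path? In the calculation, the transition state of the fluoro member is early, while the transition state of the acetoxymethyl member is central.

Next come the charges on the reacting atoms, with the changed carbon in view. At C4 itself, the charge on C4 at the transition state of the fluoro member, 0.40 e, is more positive than that at the transition state of the acetoxymethyl member, -0.10 e. Its neighbour offers a contrast of its own: the charge on C7 at the transition state of the acetoxymethyl member, 0.34 e, is more positive than that at the transition state of the fluoro member, 0.27 e. Turning to the alkyne carbons, the charge on C9 at the transition state of the fluoro member, -0.12 e, is more negative than that at the transition state of the acetoxymethyl member, -0.09 e, and the charge on C8 at the transition state of the fluoro member, -0.02 e, and that at the transition state of the acetoxymethyl member, -0.01 e, are about the same.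

Where does each step end? The reaction energy in electronic energy between the separate, relaxed molecules of the two sides at ωB97M-V/def2-TZVP//B3LYP-D3(BJ)/def2-SVP in the gas phase for the acetoxymethyl member, -45.7 kcal/mol, is higher than that for the fluoro member, -73.0 kcal/mol.

Does the share of its bond-order change that C4-C8 has made at the transition state go along with the barrier here?

In this pair the lower barrier in electronic energy above the separated molecules at ωB97M-V/def2-TZVP//B3LYP-D3(BJ)/def2-SVP in the gas phase goes with the smaller share of its change in bond order that C4-C8 has made at the transition state.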